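As drawn: `O=CC[Se:1]CC=O.Clc1ccc([C:3](=[O:7])[O:2][OH:4])cc1>>O=CC[Se:1](CC=O)=[O:4].Clc1ccc([C:3]([OH:7])=[O:2])cc1`. The selenium atom Se1 carries two methylene groups, and each methylene carries an aldehyde group. The other partner is a peracid: O4 bears H4 and is bonded to O2, O2 is bonded to C3, and C3 holds the double bond to O7 and a benzene ring with chlorine at the opposite ring position.

The right-hand side settles what has to change. Se1-O4 forms and O4-O2 breaks, so O4 passes from the peracid to the selenium. O4-H4 breaks and H4-O7 forms, so H4 ends up on O7. C3-O7 drops to a single bond and O2-C3 rises to a double bond, which leaves a carboxylic acid on the chlorinated ring.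

The step drawn here, read from left to right, is an oxidation of a selenide to the selenoxide by a peracid.

The saddle point and the minima on both sides were optimised at B3LYP-D3(BJ)/def2-SVP, and each other level here is a single point on those geometries. How high is the saddle point above the two separated molecules? How far does that number differ from one level to another? And what does the reaction energy read at each of them?

For the energies, energies are given in electronic energy at B3LYP-D3(BJ)/def2-SVP in the gas phase and a barrier is counted from the separated molecules, unless something else is named.

Shifts come before barriers, each counted from the level of the geometry. Start with the first single point: from B3LYP-D3(BJ)/def2-SVP to B3LYP/6-31G(d)//B3LYP-D3(BJ)/def2-SVP the barrier, counted from the separated molecules, rises by 3.3 kcal/mol; both barriers are in electronic energy in the gas phase. Next comes the dispersion term itself: at B3LYP-D3(BJ)/def2-SVP, in electronic energy, the D3(BJ) dispersion term lowers the barrier, counted from the separated molecules, by 3.2 kcal/mol. Then the single point with another functional and another basis set: from B3LYP-D3(BJ)/def2-SVP to PBE0-D3(BJ)/def2-TZVP//B3LYP-D3(BJ)/def2-SVP the barrier, counted from the separated molecules, rises by 5.3 kcal/mol; both barriers are in electronic energy in the gas phase.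

Now the barriers themselves, in the same order of levels. Level after level on the same structures (the saddle point and the minima on both sides, from B3LYP-D3(BJ)/def2-SVP), the barrier in electronic energy above the separated molecules in the gas phase reads 5.4 kcal/mol at B3LYP-D3(BJ)/def2-SVP, 8.7 kcal/mol at B3LYP/6-31G(d), 8.6 kcal/mol at B3LYP/def2-SVP and 10.7 kcal/mol at PBE0-D3(BJ)/def2-TZVP.

Now the other end of the step, the products set against the reactants. The step comes out with a reaction energy of -20.6 kcal/mol in electronic energy between the separate, relaxed molecules of the two sides at B3LYP-D3(BJ)/def2-SVP in the gas phase. The first single point has a reaction energy of -19.2 kcal/mol in electronic energy between the separate, relaxed molecules of the two sides at B3LYP/6-31G(d)//B3LYP-D3(BJ)/def2-SVP in the gas phase. Next stands a reaction energy of -20.5 kcal/mol in electronic energy between the separate, relaxed molecules of the two sides at B3LYP/def2-SVP//B3LYP-D3(BJ)/def2-SVP in the gas phase. Finally there is a reaction energy of -26.5 kcal/mol in electronic energy between the separate, relaxed molecules of the two sides at PBE0-D3(BJ)/def2-TZVP//B3LYP-D3(BJ)/def2-SVP in the gas phase.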